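`N#CC[N:3]=[N+:5]=[N-:7].CO[CH:4]=[CH2:6]`

Two new bonds have to form, each joining a nitrogen of the chain N3, N5, N7 in `N#CC[N:3]=[N+:5]=[N-:7]` to a carbon of the double bond C4-C6 in `CO[CH:4]=[CH2:6]`. In the same step C4-C6 drops to a single bond, and N3-N5 drops to a single bond as well. The drawn azide has a formal positive charge on N5 and a formal negative charge on N7, and neither ring product carries a formal charge. N3 bears the cyanomethyl group, C4 bears the methoxy group, and C6 is the methylene end of the alkene.

The atoms can pair in two ways. On the substituted carbon at substituted nitrogen path, `N#CC[N:3]=[N+:5]=[N-:7].CO[CH:4]=[CH2:6]>>CO[C@@H:4]1[N:3](CC#N)[N:5]=[N:7][CH2:6]1`, N3-C4 forms and N7-C6 forms, and the product `CO[C@H]1CN=NN1CC#N` has the carbon with the methoxy group bonded directly to the nitrogen with the cyanomethyl group. On the substituted carbon at terminal nitrogen path, `N#CC[N:3]=[N+:5]=[N-:7].CO[CH:4]=[CH2:6]>>CO[C@@H:4]1[N:7]=[N:5][N:3](CC#N)[CH2:6]1`, N3-C6 forms and N7-C4 forms, and the product `CO[C@H:4]1[CH2:6][N:3](CC#N)[N:5]=[N:7]1` has the carbon with the methoxy group bonded to the unsubstituted end of the nitrogen chain. Each product contains a ring of five atoms, made up of N3, N5, N7, C4 and C6. At the transition state of either path, the reacting atoms likewise form a ring of five atoms. Three questions are open. How far has each new bond come at its transition state? How high is each barrier? And in what respects do the two transition states differ?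

Throughout, charges are IAO charges and bond orders are Wiberg bond orders in the IAO basis, at B3LYP-D3(BJ)/def2-SVP. The new bonds come first. N3-C4 has covered 25% of the way to its product bond order at the transition state of the substituted carbon at substituted nitrogen path, while N7-C6 has covered 42% of the way to its product bond order. On the rival route, N3-C6 has covered 35% of the way to its product bond order at the transition state of the substituted carbon at terminal nitrogen path, while N7-C4 has covered 33% of the way to its product bond order. As for where these saddle points stand on the way from reactants to products, the transition state is early in both paths.

The heights of the two saddle points come next, and with them the energy convention: the level is ωB97M-V/def2-TZVP//B3LYP-D3(BJ)/def2-SVP in the gas phase and the energies are given in electronic energy, unless something else is named; a barrier is counted from the separated molecules. For this pair, from the substituted carbon at terminal nitrogen path to the substituted carbon at substituted nitrogen path the barrier in electronic energy above the separated molecules at ωB97M-V/def2-TZVP//B3LYP-D3(BJ)/def2-SVP in the gas phase goes down by 5.0 kcal/mol, from 22.4 kcal/mol to 17.4 kcal/mol. On that basis, the substituted carbon at substituted nitrogen path is favoured over the substituted carbon at terminal nitrogen path, of the paths computed. The geometry level offers a second view of the pair: the barrier in electronic energy above the separated molecules at B3LYP-D3(BJ)/def2-SVP in the gas phase on the substituted carbon at substituted nitrogen path, 10.4 kcal/mol, is lower than that on the substituted carbon at terminal nitrogen path, 15.9 kcal/mol. For the two ring products, the reaction energy in electronic energy between the separate, relaxed molecules of the two sides at ωB97M-V/def2-TZVP//B3LYP-D3(BJ)/def2-SVP in the gas phase on the substituted carbon at terminal nitrogen path, -31.4 kcal/mol, is higher than that on the substituted carbon at substituted nitrogen path, -32.9 kcal/mol.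

What sets the two transition states apart? The balance between the new bonds is one question: which of them has come further on each path? Here at the transition state of the substituted carbon at substituted nitrogen path, N7-C6 is further along than N3-C4, whereas at the transition state of the substituted carbon at terminal nitrogen path, N3-C6 and N7-C4 are about equally far along.

How is charge placed on the two carbons? The calculation assigns 0.12 e on C4 at the transition state of the substituted carbon at substituted nitrogen path and -0.35 e on C6. The rival transition state carries 0.06 e on C4 at the transition state of the substituted carbon at terminal nitrogen path and -0.29 e on C6. What of the terminal nitrogen? In the optimised structures, the charge on N7 at the transition state of the substituted carbon at substituted nitrogen path, -0.15 e, is more positive than that at the transition state of the substituted carbon at terminal nitrogen path, -0.18 e. At the nitrogen with the cyanomethyl group, the charge on N3 at the transition state of the substituted carbon at substituted nitrogen path, -0.27 e, is more negative than that at the transition state of the substituted carbon at terminal nitrogen path, -0.21 e. Does the charge on N3 at the transition state go along with the barrier?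

In this pair the lower barrier in electronic energy above the separated molecules at ωB97M-V/def2-TZVP//B3LYP-D3(BJ)/def2-SVP in the gas phase goes with the more negative charge on N3 at the transition state.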